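Let us put the reactant on the board and read it before we ask anything of it. It is `[CH3:7]/[N:3]=[N:8]\[CH3:6]`: two nitrogens, N3 and N8, joined by a double bond, each bearing one methyl group, C7 on N3 and C6 on N8. The slashes as drawn put the two methyl groups on the same side of that double bond. Each nitrogen has a lone pair, and nothing else is attached.

We have two channels from this one molecule. In channel 1, written `[CH3:7]/[N:3]=[N:8]\[CH3:6]>>[N:3]([N:8]=[CH2:6])=[CH2:7].[H][H]`, C6-H6 breaks, C7-H7 breaks, and H6-H7 forms, giving the hydrogen molecule and `C=NN=C`. The reacting atoms make a ring of six. In channel 2, written `C/[N:3]=[N:8]\[CH3:6]>>C/[N:3]=[NH+:8]\[CH2-:6]`, C6-H6 breaks and N8-H6 forms, a ring of three atoms, and the product `[CH2-:6]/[NH+:8]=[N:3]\C` is drawn with a positive formal charge on N8 and a negative one on C6.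

What would one say from the structures alone? The forecaster reasoned that the two methyl hydrogens of the cis arrangement sit fairly close to each other. It reasoned that a six-centre cyclic shift of electrons would need no separation of charge, and that conjugation would help the product. The forecaster thought that the three-centre shift would be cramped and polarised, and that its charge-separated product should lie high above the reactant. The forecaster expected that channel 1 would have the lower barrier by a clear margin.

Now we look at the saddle points as still pictures. One convention before that: by bond order is meant the Wiberg bond order in the IAO basis, by charge the IAO charge, at B3LYP-D3(BJ)/def2-SVP on the data set's geometries. For channel 1 the calculation gives lengths of 0.90 Å for H6-H7 and 1.61 Å for C6-H6 and 1.61 Å for C7-H7 at the transition state of channel 1. On the two carbon-hydrogen bonds there: C6-H6 and C7-H7 are about equally far along at the transition state of channel 1. The charges we find are 0.04 e on H6 at the transition state of channel 1 and -0.18 e on C6. On its position: the transition state of channel 1 is late.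

Turning to channel 2, the calculation gives lengths of 1.20 Å for N8-H6 and 1.41 Å for C6-H6 at the transition state of channel 2. On the two bonds to H6: C6-H6 and N8-H6 are about equally far along at the transition state of channel 2. The charges we find are -0.34 e on C6 at the transition state of channel 2, 0.30 e on H6 and -0.09 e on N8. On its position: the transition state of channel 2 is central.

We now need energies, and for those the level is B3LYP-D3/TZVP in the gas phase and the energies are given in electronic energy, unless something else is named; a barrier is counted from the reactant as the data set optimised it on its own. The energies are the RGD1 data set's own, at B3LYP-D3/TZVP; the set assigned each saddle point to its reaction with a trained classifier and reports no path followed from any of them at a DFT level; bond orders and charges are ours, at B3LYP-D3(BJ)/def2-SVP on the data set's geometries. On which barrier lies where: the blind forecast that channel 1 would have the lower barrier does not hold: the barrier in electronic energy at B3LYP-D3/TZVP in the gas phase (above the reactant as the data set optimised it on its own) on channel 1, 60.9 kcal/mol, is higher than that on channel 2, 59.1 kcal/mol. In the calculation the barrier in electronic energy at B3LYP-D3/TZVP in the gas phase (above the reactant as the data set optimised it on its own) of channel 2 lies 1.8 kcal/mol below that of channel 1, and channel 2 is favoured over channel 1, of the channels that the data set holds from this reactant. On the size of the gap: the blind forecast of 15.0 kcal/mol for the gap by which channel 1 would lie below the other, both barriers taken in electronic energy at B3LYP-D3/TZVP in the gas phase (above the reactant as the data set optimised it on its own), came out 16.8 kcal/mol too large.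

For the two product sides the calculation says that the reaction energy in electronic energy at B3LYP-D3/TZVP in the gas phase (between the molecules of the two sides, each as the data set optimised it on its own) on channel 1, 20.6 kcal/mol, is higher than that on channel 2, 8.0 kcal/mol.

The one bond that both channels break is C6-H6, and there we find that C6-H6 at the transition state of channel 2, 1.41 Å, is shorter than that bond at the transition state of channel 1, 1.61 Å. How does that distance go with the barrier?

In this pair the lower barrier in electronic energy at B3LYP-D3/TZVP in the gas phase goes with the shorter C6-H6 distance at the transition state.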